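`N#Cc1ccc([C@H]2C[C@@H:8]3[CH:7]=[CH:3][C@H:5]2[C:6](=O)[O:9]3)cc1`

Let us start with what sits around the reacting atoms as drawn. C6 carries a carbonyl oxygen and stands between C5 and O9, and O9 links C6 to C8, so a bridge of two atoms spans the ring. C5 holds that bridge at one end and stands next to C3. C8 holds it at the other end and stands next to C7, which is drawn double to C3. On the far side of C5 we find a saturated carbon bearing a benzene ring, and that benzene ring carries a cyano group. Let us write the whole step on the board: `N#Cc1ccc([C@H]2C[C@@H:8]3[CH:7]=[CH:3][C@H:5]2[C:6](=O)[O:9]3)cc1>>O=[C:6]=[O:9].N#Cc1ccc([C@H]2C[CH:8]=[CH:7][CH:3]=[CH:5]2)cc1`.

The step drawn here, read from left to right, is a retro-Diels-Alder loss of carbon dioxide from the bicyclic adduct of a 2-pyrone and an alkene.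

Two bonds break, C5-C6 and C8-O9. Carbon dioxide departs with C6 and O9, and O9-C6 rises to a double bond. In the ring that remains, C3-C7 drops to a single bond, while C5-C3 and C7-C8 each rise to a double bond.

What might we guess from the drawing alone? The forecaster reasoned that C8-O9 should loosen first, because the departing oxygen would leave a partly stabilised allylic system at C8. C5-C6 was expected to lag, because breaking it would have to build the new pi bond at C5. Both bonds should pass through a single transition state without an intermediate, so the forecaster pictured a path in one stage. The forecaster thought the step very exothermic, and it concluded that the transition state should be early. The forecaster also reasoned that a very good leaving fragment like carbon dioxide should keep the barrier down.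

Now we walk the path. What follows is electronic energy at B3LYP-D3(BJ)/def2-SVP in the gas phase wherever nothing else is named, with each barrier counted from the minimum at the reactant end of the path. By bond order is meant the Wiberg bond order in the IAO basis, by charge the IAO charge.

We put a finger on C5-C6 and C8-O9: at 5% of the stretch of the path in which the bonds change the electronic energy at B3LYP-D3(BJ)/def2-SVP in the gas phase is 8.7 kcal/mol above the minimum at the reactant end of the path, with C5-C6 at 1.54 Å (bond order 0.92), C8-O9 at 1.66 Å (0.79).

Where does the transition state lie? The transition state lies at 52% of the stretch of the path in which the bonds change. The blind forecast that the transition state would be early does not hold: judged by how far the bond changes have come, the transition state is central.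

The calculation puts the saddle point at a 31.5 kcal/mol barrier in electronic energy above the minimum at the reactant end of the path at B3LYP-D3(BJ)/def2-SVP in the gas phase. Beside it stands a 38.5 kcal/mol barrier in electronic energy above the minimum at the reactant end of the path at ωB97M-V/def2-TZVP//B3LYP-D3(BJ)/def2-SVP in the gas phase. On the height of the saddle point, the blind forecast of 29.0 kcal/mol for the barrier in electronic energy above the minimum at the reactant end of the path at B3LYP-D3(BJ)/def2-SVP in the gas phase came out 2.5 kcal/mol too low.

Do the two breaking bonds go together or one after the other? The blind forecast that C8-O9 would change before C5-C6 along the path holds: along the path C5-C6 lags behind C8-O9. C8-O9 reaches half of its change at 38% of the stretch of the path in which the bonds change, and C5-C6 reaches half of its change at 60% of that stretch. At the transition state, C8-O9 is further along than C5-C6.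

As for the shape of the profile, the blind forecast that the path would run in one stage holds: the path runs in one stage.

We look again at C5-C6 and C8-O9: at 99% of the stretch of the path in which the bonds change the electronic energy at B3LYP-D3(BJ)/def2-SVP in the gas phase is 10.1 kcal/mol above the minimum at the reactant end of the path, with C5-C6 at 2.39 Å (bond order 0.09), C8-O9 at 2.54 Å (0.02).

At 99% of that stretch the path is not yet at its end: the energy there lies 18.9 kcal/mol above the minimum at the product end of the path. The full step carries a -8.8 kcal/mol reaction energy in electronic energy between the minima at the two ends of the path at B3LYP-D3(BJ)/def2-SVP in the gas phase.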